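Which groups sit at the reacting atoms of `C[Si](C)(C)[C:4]1=[CH:7][C@@:5]2(F)[C:1](=O)[O:6][C@@H:3]1[CH:9]=[CH:10]2>>O=[C:1]=[O:6].C[Si](C)(C)[c:4]1[cH:3][cH:9][cH:10][c:5](F)[cH:7]1`? C5 carries a fluorine and is bonded to the carbonyl carbon C1. C3 carries a hydrogen and is bonded to the ester oxygen O6. C4, the ring neighbour of C3, carries the trimethylsilyl group.

The step drawn here, read from left to right, is a retro-Diels-Alder loss of carbon dioxide from the bicyclic adduct of a 2-pyrone and an alkyne.

What stands on each side? On the left stands one bicyclic molecule, `C[Si](C)(C)[C:4]1=[CH:7][C@:5]2(F)[CH:10]=[CH:9][C@H:3]1[O:6][C:1]2=O`. C5 and C3 are its bridgeheads, joined by three bridges of two atoms each: C1 with O6, C7 with C4, and C10 with C9. On the right stand two molecules: carbon dioxide, `O=[C:1]=[O:6]`, made of C1, O6 and the carbonyl oxygen, and `C[Si](C)(C)[c:4]1[cH:3][cH:9][cH:10][c:5](F)[cH:7]1`, a benzene ring with fluorine on C5 and the trimethylsilyl group on C4, and with C7 as the ring carbon between those two.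

Which bonds are gone, and which are new? C5-C1 breaks and C3-O6 breaks, and these are the two links that tie the ester bridge to the bridgeheads. No pair of atoms is newly joined on the product side. O6-C1 rises to a double bond. C3-C4, C9-C3, C5-C7 and C5-C10, drawn single on the left, gain double-bond character in the benzene ring.

In this class one molecule becomes two; each reaction energy is the difference between the separate, relaxed molecules of the two sides: what the product side has, less what the reactant side has; the level is B3LYP-D3(BJ)/def2-SVP in the gas phase, for geometries and harmonic frequencies too. This step's reaction energy is -49.1 kcal/mol in electronic energy and -50.8 kcal/mol with zero-point energy: a correction of -1.7 kcal/mol. The correction is a change in zero-point energy, the energy that every vibration keeps even at absolute zero: two molecules made from one have fewer vibrations together than the one had. Taking every class together, over 8,144 computed steps in which one molecule becomes two, none larger than 24 non-hydrogen atoms, the median correction is -3.8 kcal/mol, four in five from -5.0 kcal/mol to -2.4 kcal/mol; so a step of no known class is estimated by its electronic reaction energy less 3.8 kcal/mol, with 1.4 kcal/mol as the margin. -2.1 kcal/mol is the median correction of 367 counted steps of this one class; four in five of them lie from -2.4 kcal/mol to -1.6 kcal/mol; this step lies inside that range. To estimate the reaction energy with zero-point energy of a further step of this class, take 2.1 kcal/mol off its electronic reaction energy and allow 0.5 kcal/mol, that range's farthest reach from its median; neither margin says how accurate a reaction energy is at this level: each measures the spread of the correction. The coarser rule, worked on this step, gives -52.9 kcal/mol where the calculation has -50.8 kcal/mol: 2.1 kcal/mol apart, outside the coarser rule's margin of 1.4 kcal/mol. With the class's median instead, -49.1 kcal/mol less 2.1 kcal/mol makes -51.2 kcal/mol, 0.4 kcal/mol away from the computed -50.8 kcal/mol, inside the class's margin of 0.5 kcal/mol; on this step the class's rule is the closer of the two.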